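Let me start with what the forecaster had. It saw the structures, the bonds that change, the level, the medium and the question. It saw no number of the calculation. I hold to that limit and begin with the drawing.

As drawn, from left to right, this step is a Diels-Alder reaction.

Partner A is `[CH2:8]=[CH:1][C:3](=[CH2:7])C(F)(F)F`, which bears C1, C3, C7 and C8, and partner B is `O=C1C=CC(=O)[C:9](Cl)=[CH:5]1`, which bears C5 and C9.

I read off the bonds. C8-C9 forms and C7-C5 forms, and these two new bonds close a six-membered ring. C1-C3 rises to a double bond. C8-C1, C3-C7 and C9-C5 each drop to a single bond. C3 carries the trifluoromethyl group. C9 carries the chlorine and C5 carries a hydrogen. Partner B has two carbonyl groups in its ring.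

Now the forecaster's line of thought. The forecaster reasoned that both carbonyl groups pulled density from the reacting double bond and that the chlorine added a further pull at C9. It judged that the trifluoromethyl group on C3 also withdrew density. The forecaster concluded that the electronic match would be weaker than for a plain diene with a quinone. It expected the barrier to sit somewhat above that of the simplest such pairs.

The forecaster expected the two forming bonds to differ clearly in length. It reasoned that C9 was shielded and that C5 was the more accessible carbon. It argued that C7 stood next to the trifluoromethyl-bearing carbon and that this end was the less nucleophilic. It concluded that C7-C5 would be the shorter bond at the transition state and that C8-C9 would be the longer. The forecaster expected a central transition state from that mismatch and that barrier.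

Now I turn to the calculation. I commit to the saddle point as my anchor. It has a single imaginary frequency of 440i cm-1. The path has a single stage.

What do the new bonds look like? I begin from the finished ring, which has a C8-C9 distance of 1.52 Å at the product end of the path. The saddle point has a C8-C9 distance of 2.35 Å at the transition state. The forecast of 2.50 Å for C8-C9 was 0.15 Å too long, which counts as a hit.

The second new bond gets the same treatment. The finished ring has a C7-C5 distance of 1.54 Å at the product end of the path. The saddle point has a C7-C5 distance of 2.12 Å at the transition state. The forecast of 2.15 Å for C7-C5 was 0.03 Å too long, which counts as a hit.

How far has the bonding come? Bond orders are Wiberg bond orders in the IAO basis and charges are IAO charges, at B3LYP-D3(BJ)/def2-SVP. The forming bonds carry a bond order of 0.29 for C8-C9 at the transition state and a bond order of 0.42 for C7-C5. In the carbon frame of partner A I find a bond order of 1.35 for C1-C3, a bond order of 1.52 for C8-C1 and a bond order of 1.41 for C3-C7. Across partner B the reacting bond has a bond order of 1.38 for C9-C5. C8-C9 has covered 28% of the way to its product bond order, and C7-C5 has covered 42% of the way to its product bond order. On average the two forming bonds stand at 35% of their change in bond order. The structure also has a synchronicity of 0.80 at the transition state. The blind forecast that the transition state would be central does not hold: this is an early transition state.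

Charge comes next. Partner A has given up 0.14 e of charge at the transition state, and partner B has taken up 0.14 e of charge at the transition state.

Now I move to energies. Barriers are counted from the separated molecules; unless something else is named they are given in electronic energy, in the gas phase, at ωB97M-V/def2-TZVP//B3LYP-D3(BJ)/def2-SVP. What does the shape cost, and what pays for it? The 20.5 kcal/mol of electronic energy to distort partner A, the 11.8 kcal/mol of electronic energy to distort partner B and the electronic interaction energy of -25.5 kcal/mol between them add up to the barrier of 6.8 kcal/mol in electronic energy above the separated molecules at B3LYP-D3(BJ)/def2-SVP in the gas phase. For the finished step I note a reaction energy of -48.2 kcal/mol in electronic energy between the separate, relaxed molecules of the two sides at ωB97M-V/def2-TZVP//B3LYP-D3(BJ)/def2-SVP in the gas phase.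

One question remains: how high is the climb?

The barrier in electronic energy above the separated molecules in the gas phase, always with the saddle point and the minima on both sides as optimised at B3LYP-D3(BJ)/def2-SVP, comes to 6.8 kcal/mol at B3LYP-D3(BJ)/def2-SVP, 6.7 kcal/mol at B3LYP-D3(BJ)/6-31G(d), 4.7 kcal/mol at PBE0-D3(BJ)/def2-SVP, 11.3 kcal/mol at ωB97X-D/def2-SVP and 14.3 kcal/mol at ωB97M-V/def2-TZVP. The blind forecast of 19.0 kcal/mol for the barrier in electronic energy above the separated molecules at ωB97M-V/def2-TZVP//B3LYP-D3(BJ)/def2-SVP in the gas phase was 4.7 kcal/mol too high.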